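`[CH3:6][OH:3].COC(OC)C(C)(C)[CH:1]=[O:8]`

The bonds to be made are H6-C1 and H3-O8, and the bonds to be broken are H6-C6 and O3-H3, in the reaction `[CH3:6][OH:3].COC(OC)C(C)(C)[CH:1]=[O:8]>>[CH2:6]=[O:3].COC(OC)C(C)(C)[CH2:1][OH:8]`. The step drawn here, read from left to right, is an uncatalysed transfer of two hydrogens from an alcohol to a carbonyl group.

The alcohol is methanol, `[CH3:6][OH:3]`. Its carbon, C6, bears three hydrogens, H6 among them, and is joined by a single bond to O3, which bears H3. The carbonyl partner is the aldehyde `COC(OC)C(C)(C)[CH:1]=[O:8]`. Its carbonyl carbon, C1, bears one hydrogen and carries a double bond to O8, and O8 bears no hydrogen. The third neighbour of C1 is a carbon that bears two methyl groups and no hydrogen. The fourth neighbour of that carbon is an acetal carbon with two methoxy groups and one hydrogen. Neither molecule contains a ring.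

H6-C6 breaks and H6-C1 forms, with H6 passing from carbon to carbon. O3-H3 breaks and H3-O8 forms, with H3 passing from oxygen to oxygen. C6-O3 rises to a double bond, and C1-O8 drops to a single bond. No carbon-carbon bond forms or breaks, and the methyl and methoxy groups stand in the product as they stand in the aldehyde. The products are formaldehyde, `[CH2:6]=[O:3]`, in which C6 keeps two hydrogens beside its new double bond to O3, and the alcohol `COC(OC)C(C)(C)[CH2:1][OH:8]`, in which C1 bears the former H6 beside its original hydrogen and O8 bears the former H3.

Both barriers are electronic energies in the gas phase, counted from the separated molecules, on geometries from B3LYP-D3(BJ)/def2-SVP. 25.3 kcal/mol at B3LYP/def2-SVP, 18.9 kcal/mol at B3LYP-D3(BJ)/def2-SVP: this step's barrier moves by -6.4 kcal/mol between the two. The class's own record, 123 steps computed alike: a median move of -4.9 kcal/mol, eight of ten from -6.3 kcal/mol to -3.9 kcal/mol: this step lies under the lower end of that span. What to allow for on a next step of this class computed alike: 1.4 kcal/mol around the barrier at B3LYP/def2-SVP with the class's median added, as in eight of ten or more of these steps. For this step the sum did not come within the allowance: 20.4 kcal/mol, 1.5 kcal/mol from its barrier at B3LYP-D3(BJ)/def2-SVP; without the median added the miss is 6.4 kcal/mol; this step is itself among the 123 steps counted. On the same geometries the more reliable ωB97M-V/def2-TZVP gives this step a barrier of 29.1 kcal/mol.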